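`CC[C:3]#[N+:9][S-:5].CC(C)(C)[C:8]#[CH:7]`

An ethyl group sits on C3 of `CC[C:3]#[N+:9][S-:5]`, joined through its methylene carbon, and a tert-butyl group sits on C8 of `CC(C)(C)[C:8]#[CH:7]`, joined through its quaternary carbon. C7, the other carbon of the triple bond in this alkyne, is terminal and carries a hydrogen, so the two ends of C8-C7 differ as drawn: one bears the tert-butyl group, the other a hydrogen. The partner `CC[C:3]#[N+:9][S-:5]` is, apart from its ethyl group, a chain of three heavy atoms. In it, C3 is triply bonded to N9, and N9 is singly bonded to S5. N9 carries a formal positive charge and S5 a formal negative charge. Neither N9 nor S5 bears a substituent, so the chain has two reactive ends as drawn: C3 with its ethyl group, and the bare sulfur atom S5. The whole change is `CC[C:3]#[N+:9][S-:5].CC(C)(C)[C:8]#[CH:7]>>CC[c:3]1[n:9][s:5][cH:7][c:8]1C(C)(C)C`. Two bonds form in this step: C3-C8 forms between the carbon bearing the ethyl group and the carbon bearing the tert-butyl group, and S5-C7 forms between the sulfur end of the chain and the terminal alkyne carbon. In a Kekulé drawing of the product, C3-N9 drops to a double bond, and C8-C7 drops to a double bond as well. No bond breaks. The product `CC[c:3]1[n:9][s:5][cH:7][c:8]1C(C)(C)C` is an isothiazole, a five-membered ring of three carbons, one nitrogen and one sulfur, and it carries no formal charges. Read around the ring, the atoms run C3, N9, S5, C7, C8 and back to C3. The ethyl group stays on C3, which lies between N9 and C8. The tert-butyl group stays on C8, which lies between C3 and C7. The hydrogen stays on C7, the ring carbon bonded to S5. The ethyl and tert-butyl groups thus stand on neighbouring ring atoms. A card of this reaction's class is counted over 59 reactions that we have computed ourselves, each with a path that joins its two ends; each is, as drawn, a 1,3-dipolar cycloaddition of a nitrile sulfide to an alkyne; all of them are computed here along the path that bonds the substituted carbon of the alkyne to the carbon end of the dipole, and vary in the group on the nitrile sulfide's carbon and in the group on the triple bond. A barrier counts from the separated molecules; all energies are electronic, at ωB97M-V/def2-TZVP//B3LYP-D3(BJ)/def2-SVP in the gas phase. From 5.0 kcal/mol to 13.3 kcal/mol run the middle eight tenths of the card's barriers; the median of all is 6.8 kcal/mol. As an estimate for a member left out, the median of the others has a mean absolute error of 3.2 kcal/mol; for 37% of the members it lies within two kcal/mol. Left out in its turn, this reaction is given 6.8 kcal/mol. The barrier from the calculation itself is 16.1 kcal/mol. That lies over the upper end of the span of the card's middle eight tenths. The estimate is 9.3 kcal/mol too low; this miss is larger than the card's mean error, 3.2 kcal/mol. At the saddle point, C3-C8 measures 2.31 Å to 2.45 Å in eight of ten of the card's reactions, 2.40 Å by the card's estimate and 2.45 Å in the calculation; S5-C7 measures 2.55 Å to 2.75 Å in eight of ten of the card's reactions, 2.65 Å by the card's estimate and 2.63 Å in the calculation. Judged by how far the bond changes have come, the transition state is early.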